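Two bonds are at stake in `c1c(ccc(c1)[N+](=O)[O-])-c1c(-c2ccccc2)nc2c(ncn[c:1]2[O-:5])n1.C[CH2:3][Br:4]>>n1[c:1]([O:5][CH2:3]C)c2c(nc(c(-c3ccccc3)n2)-c2ccc([N+](=O)[O-])cc2)nc1.[Br-:4]`. O5-C3 forms. C3-Br4 breaks. In kind, the step is a displacement of halide from an alkyl halide by an aryloxide.

I read the atoms next. O5 sits on C1 and carries the formal negative charge. C1 is a ring carbon, bonded to one ring nitrogen and one fusion carbon. The substrate has two fused rings with four ring nitrogens, and a nitrophenyl group and a phenyl group stand on the other ring. C3 is a methylene carbon. It bears a methyl group, two hydrogens and Br4. On the right, C3 is bonded to O5, so C1 carries an ethoxy group, and Br4 stands alone as bromide.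

I have my questions. How long are O5-C3 and C3-Br4 at the saddle point? What are their bond orders there? What bond order does C1-O5 have, drawn single on both sides? Which partner gives electrons? How large is the barrier?

I take the lengths now. The bromoethane has C3-Br4 of length 1.98 Å at the start of the path. The saddle point has an O5-C3 length of 1.96 Å and C3-Br4 at 2.57 Å at the saddle point. On the product side, the new bond has an O5-C3 distance of 1.47 Å at the end of the path.

Next, the bond orders. A word on terms: bond orders (Wiberg) and charges are those of GFN2-xTB. The two reacting bonds show an O5-C3 bond order of 0.38 at the saddle and a C3-Br4 bond order of 0.42. For the oxygen's bond to the ring, I get a C1-O5 bond order of 1.44.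

Which partner gives electrons? In the calculation, the substrate has given up charge at the transition state, and the bromoethane has taken up charge at the saddle point.

Now the energies. Here counting starts at the separated molecules, in gas-phase free energy (low modes after Grimme, 298 K, 1 atm), except where stated. The neural network potential OrbMol v2 produced both energies and geometries. For the height of this step, I write down a barrier that comes to 21.4 kcal/mol. Where does the step finish? I note a reaction energy that comes to 15.8 kcal/mol between the separate, relaxed molecules of both sides. The path began from a single starting conformer. The potential approximates ωB97M-V with def2-TZVPD. In a polar solvent, which stabilises the halide ion, such an alkylation as a rule runs downhill; the uphill reaction energy holds for the gas phase.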